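Which groups sit on the reacting atoms? The methyl member is `C[C:3]1=[N:4][C:2](=O)[C:8](C)=N1`, a five-membered ring. C3 bears a methyl group and stands between two ring nitrogens, one of them N4. C2 is the carbonyl carbon, bonded to N4 and to C8. C8 is doubly bonded to the other ring nitrogen and carries the group that varies: methyl here, hydrogen in `C[C:3]1=[N:4][C:2](=O)[CH:8]=N1`.

What has to change? In the product `C[C:3]1([N:4]=[C:2]=O)N=[C:8]1C` C3-C8 forms and C2-C8 breaks, and a three-membered ring stands where the five-membered ring was. C2-N4 rises to a double bond and C3-N4 drops to a single bond, which leaves an isocyanate group on C3. The varied group thus sits on an atom that takes part in both the new and the broken bond.

What would one expect from the structures? The forecaster reasoned that C8 is short of electrons while partly bonded to both C2 and C3. It thought that a methyl group there would donate toward the partial bonds and would help the transition state, while the reactant should profit little from it. The forecaster therefore expected the methyl member to be the one with the lower barrier.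

How high are the two barriers? For the energies, the level is B3LYP-D3/TZVP in the gas phase and the energies are given in electronic energy, unless something else is named; a barrier is counted from the reactant as the data set optimised it on its own. The energies are the RGD1 data set's own, at B3LYP-D3/TZVP; the set assigned each saddle point to its reaction with a trained classifier and reports no path followed from any of them at a DFT level; bond orders and charges are ours, at B3LYP-D3(BJ)/def2-SVP on the data set's geometries. On the two barriers: the blind forecast that the methyl member would have the lower barrier does not hold: the barrier in electronic energy at B3LYP-D3/TZVP in the gas phase (above the reactant as the data set optimised it on its own) for the hydrogen member, 66.8 kcal/mol, and that for the methyl member, 67.2 kcal/mol, are about the same. The calculation gives the gap directly: the barrier in electronic energy at B3LYP-D3/TZVP in the gas phase (above the reactant as the data set optimised it on its own) of the methyl member and that of the hydrogen member lie 0.4 kcal/mol apart, which counts as about the same.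

How does the breaking bond look at each saddle point? The calculation finds that C2-C8 at the transition state of the methyl member, 2.34 Å, is shorter than that bond at the transition state of the hydrogen member, 2.48 Å. For what comes next, by bond order is meant the Wiberg bond order in the IAO basis, at B3LYP-D3(BJ)/def2-SVP on the data set's geometries. On the shares of change: the share of its change in bond order that C2-C8 has made at the transition state of the hydrogen member, 87%, is larger than that at the transition state of the methyl member, 81%.

And the forming bond? The calculation finds that C3-C8 at the transition state of the methyl member, 1.86 Å, is shorter than that bond at the transition state of the hydrogen member, 1.90 Å. On its share of change: the share of its change in bond order that C3-C8 has made at the transition state of the hydrogen member, 45%, and that at the transition state of the methyl member, 48%, are about the same.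

Which bond is further along within each member? C2-C8 is further along than C3-C8 at the transition state of the methyl member, and at the transition state of the hydrogen member, C3-C8 is less advanced than C2-C8. On the position of the saddle points: the transition state is late in both members.

What does the calculation give for the two sides of the step? The reaction energy in electronic energy at B3LYP-D3/TZVP in the gas phase (between the molecules of the two sides, each as the data set optimised it on its own) for the hydrogen member, 20.9 kcal/mol, and that for the methyl member, 20.3 kcal/mol, are about the same.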